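The first structure is `C/C(=C/N)C(O)[C-]=[NH2+]`, with labels `C/[C:9](=[CH:8]/N)[CH:5](O)[C-:1]=[NH2+:4]`. It is an open chain of atoms. C9 carries a methyl group, is double-bonded to C8 and is single-bonded to C5; C8 carries an amino group. C5 carries a hydroxyl group and a hydrogen, and its other carbon neighbour is C1. C1 has just two neighbours, C5 and N4, and is drawn with a formal negative charge. N4 is drawn double-bonded to C1 and bears two hydrogens and a formal positive charge. What does the opening step change here? In step 1 C1-C9 forms and C9-C5 breaks.

What molecule does that give? The product is `CC(=C/N)/C(N)=C/O`, with labels `C[C:9](/[C:1]([NH2:4])=[CH:5]/O)=[CH:8]/N`. In the reactant C9, with its methyl group and its double bond to C8, is bonded to C5; in the product it is bonded to C1. C1 has three neighbours in the product, namely C9, N4 and C5, and neither it nor N4 bears a formal charge. C1-N4 drops to a single bond, and N4 is a plain amino group. C1-C5 rises to a double bond, and C5 keeps its hydroxyl group. The four carbons C8, C9, C1 and C5 now stand in a row: double bond, single bond, double bond.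

How high is the barrier of this step? All energies here are electronic energies, without zero-point or thermal corrections, at B3LYP-D3/TZVP in the gas phase; a barrier counts from the molecule before its step, optimised on its own. Bond orders and charges are ours, at B3LYP-D3(BJ)/def2-SVP on the RGD1 data set's geometries; the energies, at B3LYP-D3/TZVP, are the set's own; it tied each saddle point to its reaction by a trained classifier and reports no path followed from any of them at a DFT level. The calculation finds a barrier of 21.5 kcal/mol for step 1. Beside it stands a reaction energy of -36.1 kcal/mol for step 1. For the way back there is a reverse barrier of 57.6 kcal/mol for step 1.

What does the saddle point look like? Three of the four reacting atoms, C1, C5 and C9, form a ring there, and N4 stands outside it. The optimised structure has 1.70 Å for C1-C9 and 1.76 Å for C9-C5 at the saddle point of step 1. On what the next numbers mean: the charges are IAO charges and the bond orders are of Wiberg's kind, in the IAO basis, at B3LYP-D3(BJ)/def2-SVP on the data set's geometries. Between C9 and its two partners come a bond order of 0.64 for C1-C9 at the saddle point of step 1 and a bond order of 0.58 for C9-C5. Around them stand a bond order of 1.16 for C1-N4 and a bond order of 1.23 for C1-C5.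

Can the labels be carried into the second step? Which of several like atoms carries a label into the next step is our convention, no finding; otherwise an atom keeps its label throughout.

What does the second step change? In `C[C:9](/[C:1]([NH2:4])=[CH:5]/O)=[CH:8]/N` C5 and C8 are the two outer carbons of the row of four, C5 with its hydroxyl group and C8 with its amino group. In step 2 C5-C8 forms.

What molecule does that give? The product is `CC1=C(N)C(O)C1N`, with labels `C[C:9]1=[C:1]([NH2:4])[CH:5](O)[CH:8]1N`. It is a ring of four carbons with one double bond in it. C1-C5 drops to a single bond, C9-C8 drops to a single bond, and C1-C9 rises to a double bond. The ring double bond has the amino group N4 on C1 and the methyl group on C9. The two ring carbons outside the double bond are C5, with a hydroxyl group and a hydrogen, and C8, with an amino group and a hydrogen.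

How high is this barrier? Computed for the ring closure is a barrier of 41.5 kcal/mol for step 2. With it comes a reaction energy of 12.7 kcal/mol for step 2. The way back has a reverse barrier of 28.9 kcal/mol for step 2.

And the saddle point of this step? The reacting atoms form a ring of four atoms there. The new bond appears with C5-C8 measuring 2.22 Å at the saddle point of step 2 and a bond order of 0.46 for C5-C8. The three other ring bonds have a bond order of 1.26 for C1-C5, a bond order of 1.43 for C1-C9 and a bond order of 1.27 for C9-C8.

What has changed between the two outer structures of the chain? From the first structure to the last, by the labels: C1-C9 and C5-C8 are there at the end and were not at the start; C9-C5 was there at the start and is not at the end.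

May the two steps be laid end to end? The numbers do not say that a molecule would take this road: the data set holds each step as an entry of its own, and the joining is ours: one entry's product is the next entry's reactant, and its energies in the two entries agree within 0.05 kcal/mol.

Where does the second saddle point stand on the joint scale? The product of step 1 lies 36.1 kcal/mol below the starting molecule; step 2's barrier is 41.5 kcal/mol; so its saddle point lies 5.4 kcal/mol above the starting molecule.

Which point of the chain stands highest? The highest point of this chain is the saddle point of step 1, 21.5 kcal/mol above the starting molecule.

Where does the chain close? This chain ends 23.4 kcal/mol below the starting molecule.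

And what of the two barriers side by side? Step 2 has the largest barrier, 41.5 kcal/mol, which is also the largest rise to any later saddle point: judged by electronic energy, it is the slowest step of this chain. The slowest step of this chain is not its highest point: step 2 has the largest barrier, and the highest point is the saddle point of step 1.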